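`[N-:3]=[N+:8]=[O:9].O=C(Oc1ccccc1)[CH:1]=[CH2:4]`

The ring of atoms in which the bonds change has five members at the saddle point: C1, C4, N3, N8 and O9. The step as drawn is `[N-:3]=[N+:8]=[O:9].O=C(Oc1ccccc1)[CH:1]=[CH2:4]>>O=C(Oc1ccccc1)[C@@H:1]1[O:9][N:8]=[N:3][CH2:4]1`. As drawn, from left to right, this step is a 1,3-dipolar cycloaddition of nitrous oxide to an alkene.

Take the two molecules one at a time. Nitrous oxide is a chain of three atoms with nothing else attached: N3 at one end, N8 in the middle and O9 at the other end. As drawn, N3 carries a formal negative charge and N8 a formal positive charge, and double bonds link N3 to N8 and N8 to O9. The partner is the phenyl ester of acrylic acid, an alkene with a double bond between C1 and C4. C4 is the methylene end: two hydrogens and no other group. C1 carries one hydrogen and the ester group, so the carbonyl carbon of that ester is bonded directly to a reacting atom. Beyond the carbonyl carbon comes the ester oxygen, and on that oxygen stands a phenyl ring of six carbons.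

Now the changes, read from the two sides of the arrow. Two bonds form, and each joins an end of the chain to an end of the alkene. O9-C1 forms between the oxygen end and the carbon that holds the ester group. N3-C4 forms between the terminal nitrogen and the methylene end. C1-C4 drops to a single bond, and O9-N8 drops to a single bond. N3-N8 is drawn as a double bond on each side of the arrow. The formal charges on N3 and N8 are gone from the drawn product. Every atom of the two molecules stays in the one product: nothing leaves, and no bond is drawn as cut.

The product is a closed ring that runs C1, O9, N8, N3, C4 and back to C1. C1 now holds O9, C4, its hydrogen and the ester group, four different neighbours, and the drawing gives it one definite configuration. C4 is a methylene again, now between C1 and N3. The ester group and its phenyl ring pass through the step untouched as drawn, standing on the ring at C1. The calculation has the ester's carbonyl group s-cis to the reacting C1-C4 double bond at the saddle point of this step.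

At B3LYP-D3(BJ)/def2-SVP in the gas phase: electronic energies, counted from the complex of the two partners; a bond's progress is the share made of its change in Wiberg bond order between the path's two ends. 28.4 kcal/mol up to the saddle point, +1.9 kcal/mol from end to end of the path. The saddle point in numbers: O9-C1 2.11 Å (bond order 0.32) and N3-C4 1.91 Å (bond order 0.50). There the two forming bonds have come 43% of their way on the mean; in its class, 71 steps computed alike, the median is 42% and eight of ten lie between 39% and 46%: this step lies inside that span. Cut in two at their median reaction energy, +0.9 kcal/mol, these steps part so: the half with the lower reaction energies has its saddle points at a median of 40%, the other half at 44%: in this class the bonds have come less far at the saddle points of the steps with the lower reaction energies; this step is of the half with the higher reaction energies. From class to class: of the 87 classes computed alike, the third whose median reaction energies are the most downhill (-107.9 kcal/mol to -31.5 kcal/mol) has its classes' saddle points at a median of 27%, the middle third 39%, the third at the uphill end (-9.5 kcal/mol to +39.7 kcal/mol) 51%; this step's class, at +0.9 kcal/mol, is of the last third; for related steps textbooks know this direction, the more downhill the earlier the saddle point, as the Hammond postulate. For steps of this kind the more reliable ωB97M-V/def2-TZVP puts the reaction energy about 6 kcal/mol lower than B3LYP-D3(BJ)/def2-SVP does, which would make it about -4 kcal/mol for this step. In electronic energy the step is therefore downhill, not uphill. ωB97M-V/def2-TZVP also gives this step a barrier of 32.4 kcal/mol. At ωB97M-V/def2-TZVP the median reaction energy for this step's class would be about -5 kcal/mol in place of +0.9 kcal/mol, so over half of the steps counted for it are downhill, not uphill.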